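`NC(N)[NH:10][CH3:4].[NH:8]=[CH2:5]>>NC(N)[NH:10][CH2:5][NH:8][CH3:4]` is the first reaction, and `O=[CH:9]O.N=[C:6]=[O:1]>>[H]/N=[CH:6]/[O:1][C:9](=O)O` is the second reaction. Which of the two has the higher free-energy barrier, the insertion of an imine into the nitrogen-methyl bond of a methylated triaminomethane or the insertion of isocyanic acid into the carbon-hydrogen bond of formic acid, and how far apart do the two lie?

The first reaction begins with a triaminomethane: a central carbon is bonded to three nitrogens. Two of these nitrogens are plain amino groups. The third, N10, bears the methyl carbon C4 and a hydrogen of its own. Its partner is an imine with a methylene end, C5, joined by a double bond to N8, which bears a hydrogen. Two bonds form: C5-N10 and C4-N8. C4-N10 breaks, and C5-N8 drops to a single bond. N10 gives up the methyl carbon and takes up the methylene carbon, while N8 takes up the methyl carbon and stays joined to C5. N8 starts with a double bond and ends with three single bonds: to C5, to C4 and to its hydrogen. The product is an open chain: the central carbon with its two amino groups, then N10, C5, N8 and C4 in a row. What is new at the end is a methylene carbon flanked by two nitrogens, and the double bond of the imine is gone. None of the bonds of the central carbon and its amino groups changes. The reacting atoms C4, N10, C5 and N8 form a ring of four atoms at the transition state.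

The second reaction begins with formic acid. Its carbon C9 bears a carbonyl oxygen, a hydroxyl group and the hydrogen H9. The other reactant is isocyanic acid, in which the central carbon C6 is doubly bonded to the oxygen O1 and to a nitrogen that carries a hydrogen. C6-H9 and C9-O1 form, C9-H9 breaks, and C6-O1 drops to a single bond. H9 passes from C9 to C6, and O1, still joined to C6, becomes a bridge between C6 and C9. C6 starts with two double bonds and ends with one double bond, to the nitrogen, and two single bonds, to the former H9 and O1. C9 ends bearing three oxygens: the carbonyl oxygen, the hydroxyl oxygen and O1. What is new at the end is an oxygen bridge between an imine carbon and the carbon of a carbonic acid unit. The hydrogens on the hydroxyl group and on the nitrogen stay where they are. The reacting atoms C9, H9, C6 and O1 also form a ring of four atoms at the transition state.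

The drawings share one plan: a single bond of one reactant breaks, a double bond of the other drops to a single bond, and the two ends of that double bond are taken up by the two ends of the broken bond. They part in what travels: a methyl carbon between two nitrogens in the first reaction, a hydrogen between two carbons in the second reaction. The hydrogens of the first reaction sit on the amino groups, the central carbon, N10, N8, the methyl group and the methylene end. Those of the second reaction sit on C9, on the hydroxyl oxygen and on the nitrogen of isocyanic acid. The elements differ as well: the atoms of the first reaction are carbon, nitrogen and hydrogen, and those of the second reaction also include oxygen. Side by side, in the second reaction a hydrogen is among the atoms whose bonds form or break, in the first reaction none is; both start from two molecules and end as one; the two are paired because their electronic barriers lie within 5.0 kcal/mol, their heavy atoms within three, they share no molecule and are not of one class.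

The level is ωB97M-V/def2-TZVP on geometries from B3LYP-D3(BJ)/def2-SVP in the gas phase throughout; each barrier is counted from the separated molecules. A frequency calculation at B3LYP-D3(BJ)/def2-SVP gives the zero-point and thermal terms; the temperature is 298.15 K. The barrier of the first reaction, kind by kind, in kcal/mol: 75.8 (electronic energy), 76.2 (with zero-point energy), 75.4 (enthalpy), 87.5 (free energy, harmonic, 1 atm), 85.9 (free energy, low modes after Grimme, 1 M). The second reaction's barrier in kcal/mol: electronic energy 76.7; with zero-point energy 75.7; enthalpy 74.9; free energy (harmonic, 1 atm) 86.5; free energy (low modes after Grimme, 1 M) 84.7. From 1 atm to 1 M both free-energy barriers fall by 1.9 kcal/mol at 298.15 K (RT ln 24.46): in each reaction two molecules become one saddle point. What is left of the last step once the standard state is set aside, about +0.2 in the first reaction and about +0.1 kcal/mol in the second, is the low modes' treatment after Grimme.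

The two barriers, within 1.0 kcal/mol of each other in electronic energy, lie 1.2 kcal/mol apart in free energy (low modes after Grimme, 1 M), the first reaction's the higher. Step by step, the first reaction's barrier less the second's changes by +1.4 with zero-point energy, by 0.0 on the way to enthalpy, by +0.5 on the way to free energy and by +0.2 kcal/mol in the last step: together +2.1 kcal/mol, from -0.9 kcal/mol in electronic energy to +1.2 kcal/mol in free energy (low modes after Grimme, 1 M); a plus raises the first reaction's barrier against the second's. Of the four steps zero-point energy moves the gap most; in 57 of every 100 pairs of this kind (a hydrogen at the changing bonds in one reaction alone; both from two molecules to one) chosen as this one is, computed alike, in which one step leads at all, the same step leads. Zero-point energy shifts the second reaction's barrier by -1.0 and the first reaction's by +0.4 kcal/mol; the lower of the two steps is the second reaction's.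

At the formic acid end of the second reaction the bond that breaks is C9-H9, which sits on the carbon bearing the carbonyl oxygen and the hydroxyl group. As drawn, the first reaction starts with twelve bonds to hydrogen, the second with three. The first reaction has twelve modes above 2,500 cm-1 in the two separate molecules and twelve at the saddle point; the second has three and two; in both the first count equals the number of bonds to hydrogen atoms; the second reaction has one such mode fewer at its saddle point and one bond to hydrogen that breaks, C9-H9; the first reaction has none fewer and none that breaks. Of the two zero-point steps the modes above 2,500 cm-1 give +0.3 in the first reaction and -4.4 kcal/mol in the second, the lower in the second reaction; all other modes together give +0.1 in the first and +3.4 kcal/mol in the second. The zero-point step is the lower where a hydrogen is among the atoms whose bonds form or break, as in 67 of 100 pairs of this kind; here every pair of the kind is counted, whichever step leads, and only the two zero-point steps are compared. In the second reaction one stretch of a bond to hydrogen, a mode above 2,500 cm-1, is there in the two separate molecules and not at the saddle point: that of the bond that breaks; its zero-point energy comes off the barrier; all other modes together close again 3.3 kcal/mol of the gap of 4.7 kcal/mol that the modes above 2,500 cm-1 put between the two zero-point steps.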